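`NC(=O)[CH:1]=[CH2:7].COc1ccc([C:9](=[O:8])[O:10][OH:6])cc1>>NC(=O)[C@H:1]1[CH2:7][O:6]1.COc1ccc([C:9]([OH:8])=[O:10])cc1`

`[CH2:7]=[CH2:1].COc1ccc([C:9](=[O:8])[O:10][OH:6])cc1>>[CH2:7]1[CH2:1][O:6]1.COc1ccc([C:9]([OH:8])=[O:10])cc1`

The two reactions drawn here belong to one class: read from left to right, each is an epoxidation of an alkene by a peracid (the Prilezhaev reaction).

The oxidant stays the same in the carbamoyl member and the hydrogen member: a peracid built on a benzene ring, with a methoxy group para to the peracid group. In that group, C9 has a double bond to O8 and a single bond to O10, O10 is joined to O6, and O6 carries H6. The bond changes are also shared. Three bonds form and two break. The O6-O10 and O6-H6 bonds break. C7-O6 and C1-O6 form, so O6 bridges the two alkene carbons and a three-membered ring closes. H6-O8 is the third new bond. The C7-C1 bond drops to a single bond, C9-O8 drops to a single bond, and O10-C9 rises to a double bond.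

The one group that changes sits on C1. The hydrogen member has a hydrogen there, and its alkene is ethylene. The carbamoyl member has a carbamoyl group there, a carbonyl carbon bearing an amino group, and its alkene is acrylamide. C1 gains a bond to O6, so the varied group stands directly on a reacting atom. C7 is a methylene end in both members.

The hydrogen member gives plain oxirane, and the carbamoyl member gives the oxirane with the carbamoyl group on C1. Both leave the same methoxybenzoic acid, with the former H6 on O8 and O10 as its carbonyl oxygen.

The zero of both barriers is the separated molecules; the barriers are told in electronic energy, all of them at B3LYP-D3(BJ)/def2-SVP; no lower barrier is named where the two lie within 1.0 kcal/mol; each structure is the one optimised in the gas phase, and the solvent model is laid on it by a single point.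

In the gas phase the barrier is 13.9 kcal/mol for the carbamoyl member and 16.0 kcal/mol for the hydrogen member, a gap of 2.1 kcal/mol with the carbamoyl member as the lower.

The carbamoyl member comes to a barrier of 14.6 kcal/mol in a conductor-like polarizable continuum model of toluene, the hydrogen member to one of 14.6 kcal/mol: the two are the same to the tenth, too close to call.

With the change of medium the carbamoyl member's barrier moves by +0.7 kcal/mol and the hydrogen member's by -1.4 kcal/mol; the gap, the hydrogen member's barrier less the carbamoyl member's, goes from +2.1 kcal/mol to 0.0 kcal/mol: a move of 2.1 kcal/mol.

Across 549 counted pairs of 402 reactions in this class, the median size of a barrier's move is 0.8 kcal/mol, that of a gap's move 0.3 kcal/mol; 0.7 kcal/mol or less holds for eight of ten gaps; among the 388 pairs with a called gap in the gas phase the order is the same in the conductor-like model of toluene for 357, the other way round for none and too close to call for 31; this pair is one of those counted.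

As for a further pair of this class, the gap in the conductor-like model of toluene is estimated as the gap in the gas phase, plus or minus 0.7 kcal/mol in eight cases of ten; against a gap's 0.3 kcal/mol, a barrier's own median move is 0.8 kcal/mol: twice as much or more; how true the continuum model is lies outside these numbers.

Here the gap moves by 2.1 kcal/mol and so lies beyond the 0.7 kcal/mol that eight of ten keep; the pair's order, called in the gas phase, comes too close to call in the conductor-like model of toluene.

How often such an estimate holds was counted on some computed cases of the class; for further cases it may hold less often.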